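Start with the groups on and around the reacting atoms in `O=[C:3]=[C:5](F)F.FC(F)C[C:9]#[CH:4]>>O=[C:3]1[C:5](F)(F)[CH:4]=[C:9]1CC(F)F`. What do you see on the left-hand molecule? C3 carries the oxygen and is doubly bonded to C5, and C5 carries two fluorine atoms. And on the right-hand molecule? The triple bond runs between C9 and C4. C4 is the terminal carbon and bears a hydrogen, while C9 bears a methylene group that leads on to a carbon with two fluorines of its own.

Now compare the two sides of the arrow. Which new bonds do you need? C5-C4 forms and C3-C9 forms, two new bonds, and a ring of four carbons closes: C3, C5, C4 and C9. C5-C3 drops to a single bond, and C9-C4, a triple bond on the left, stands as the ring's double bond on the right. The oxygen stays on C3, the fluorines stay on C5, the hydrogen stays on C4, and the side chain stays on C9, outside the ring.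

As drawn, from left to right, this step is a [2+2] cycloaddition of a ketene with an alkyne to a cyclobutenone.

The saddle point and the minima on both sides were optimised at B3LYP-D3(BJ)/def2-SVP, and every other level here is a single point on those geometries. So what is open? How high is the barrier at each level, and how far does that number differ from one level to another? What about the reaction energy?

Before any number, one convention: unless something else is named, an energy here is an electronic energy at B3LYP-D3(BJ)/def2-SVP in the gas phase and a barrier is counted from the separated molecules. Take the single points one at a time, and ask of each what it does to the barrier. To begin, in electronic energy in the gas phase, the change from B3LYP-D3(BJ)/def2-SVP to M06-2X/6-311+G(d,p)//B3LYP-D3(BJ)/def2-SVP raises the barrier, counted from the separated molecules, by 3.3 kcal/mol. Turn to the next one, and in electronic energy in the gas phase, the change from B3LYP-D3(BJ)/def2-SVP to ωB97M-V/def2-TZVP//B3LYP-D3(BJ)/def2-SVP raises the barrier, counted from the separated molecules, by 4.6 kcal/mol. The last two single points share a functional and differ in basis set. With the opening one of this pair, in electronic energy in the gas phase, the change from B3LYP-D3(BJ)/def2-SVP to ωB97X-D/6-311+G(d,p)//B3LYP-D3(BJ)/def2-SVP raises the barrier, counted from the separated molecules, by 4.4 kcal/mol. With the closing one, in electronic energy in the gas phase, the change from B3LYP-D3(BJ)/def2-SVP to ωB97X-D/def2-TZVP//B3LYP-D3(BJ)/def2-SVP raises the barrier, counted from the separated molecules, by 5.6 kcal/mol.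

And the barriers themselves, level by level? In the same order, the barrier in electronic energy above the separated molecules in the gas phase, always with the saddle point and the minima on both sides as optimised at B3LYP-D3(BJ)/def2-SVP, comes to 4.7 kcal/mol at B3LYP-D3(BJ)/def2-SVP, 8.0 kcal/mol at M06-2X/6-311+G(d,p), 9.3 kcal/mol at ωB97M-V/def2-TZVP, 9.1 kcal/mol at ωB97X-D/6-311+G(d,p) and 10.3 kcal/mol at ωB97X-D/def2-TZVP.

Now turn to the far end of the path, where the product stands against the separated reactants. The calculation gives a -73.6 kcal/mol reaction energy between the separate, relaxed molecules of the two sides, in electronic energy at B3LYP-D3(BJ)/def2-SVP in the gas phase. Next comes a -71.4 kcal/mol reaction energy between the separate, relaxed molecules of the two sides, in electronic energy at M06-2X/6-311+G(d,p)//B3LYP-D3(BJ)/def2-SVP in the gas phase. After that you have a -72.9 kcal/mol reaction energy between the separate, relaxed molecules of the two sides, in electronic energy at ωB97M-V/def2-TZVP//B3LYP-D3(BJ)/def2-SVP in the gas phase. Then there is a -74.9 kcal/mol reaction energy between the separate, relaxed molecules of the two sides, in electronic energy at ωB97X-D/6-311+G(d,p)//B3LYP-D3(BJ)/def2-SVP in the gas phase. The closing entry is a -73.1 kcal/mol reaction energy between the separate, relaxed molecules of the two sides, in electronic energy at ωB97X-D/def2-TZVP//B3LYP-D3(BJ)/def2-SVP in the gas phase.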